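`C[c:9]1[n:8][cH:6][cH:1][n:7][n:11]1.C[Se][CH:3]=[CH2:2]>>C[Se][C@@H:3]1[C@H:1]2[CH:6]=[N:8][C@:9](C)([N:11]=[N:7]2)[CH2:2]1`

`c1ccc(-[c:9]2[n:8][cH:6][cH:1][n:7][n:11]2)cc1.C[Se][CH:3]=[CH2:2]>>C[Se][C@@H:3]1[C@H:1]2[CH:6]=[N:8][C@:9](c3ccccc3)([N:11]=[N:7]2)[CH2:2]1`

One class holds both reactions shown: taken from left to right as drawn, either one is a Diels-Alder reaction of an azine with an alkene or allene.

The methyl member carries a methyl group on C9, and the phenyl member carries a phenyl group on that atom, joined through one ring carbon; that is the single change between them. On the left-hand side of each reaction stand two molecules. One is a six-membered ring of three carbons, C1, C6 and C9, and three nitrogens, N7, N8 and N11, in the ring sequence C9, N8, C6, C1, N7, N11. The other is an alkene with a double bond between C2 and C3, and C3 bears a selenium atom that carries a methyl group of its own. On the right-hand side of each stands one molecule, a bicycle: C1 and C9 are bridgeheads linked by three bridges of two atoms each, namely C6 and N8, N7 and N11, C3 and C2. Two bonds form, C9-C2 and C1-C3. No pair of atoms bonded on the left comes apart. C2-C3 drops to a single bond, as do C9-N11, C9-N8, N7-C1 and C6-C1. N11-N7 and N8-C6 rise to double bonds. The changed group sits directly on C9 on both sides, an atom whose bonds change: on the left C9 is a ring carbon between N8 and N11, and on the right a bridgehead bonded to N8, N11, C2 and the group.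

Lower means more negative or less positive, and a lower member is named only where the two differ by more than 1.0 kcal/mol; structures are not part of the comparison: reactants and products are those optimised at B3LYP-D3(BJ)/def2-SVP for both levels; what is compared throughout is the electronic reaction energy in the gas phase; right-hand side less left-hand side, taken between the separate, relaxed molecules of the two sides: that is either member's reaction energy. The methyl member's reaction energy at B3LYP-D3(BJ)/def2-SVP amounts to -13.9 kcal/mol, the phenyl member's to -9.9 kcal/mol; the difference comes to 4.0 kcal/mol, and the lower value belongs to the methyl member. Taken at ωB97M-V/def2-TZVP, the reaction energy is -17.5 kcal/mol in the methyl member's case and -15.1 kcal/mol in the phenyl member's: the methyl member is lower in reaction energy by 2.4 kcal/mol. The phenyl member's reaction energy less the methyl member's equals the energy of an exchange on paper, in which the phenyl member's reaction runs forwards and the methyl member's backwards. From B3LYP-D3(BJ)/def2-SVP to ωB97M-V/def2-TZVP, -3.6 kcal/mol is the shift of the methyl member's reaction energy and -5.2 kcal/mol that of the phenyl member's; the difference between the two changes by 1.6 kcal/mol, from +4.0 kcal/mol to +2.4 kcal/mol. For 319 counted pairs from 277 reactions of the class, this change of level shifts a reaction energy by 3.7 kcal/mol and the difference within a pair by 0.6 kcal/mol, median sizes; in eight pairs out of ten the difference changes by at most 1.2 kcal/mol; for the 233 pairs that can be ranked at B3LYP-D3(BJ)/def2-SVP, the ranking at ωB97M-V/def2-TZVP is the same in 198, reversed in 1 and too close to call in 34; the pairs counted for the class include this pair. For one more pair from the class, no correction is applied: the difference at B3LYP-D3(BJ)/def2-SVP is taken over at ωB97M-V/def2-TZVP, and eight times out of ten that misses by 1.2 kcal/mol or less; the lower member stays the lower in 198 of 233 pairs that can be ranked; a difference changes by 0.6 kcal/mol in the median, a reaction energy on its own shifts by 3.7 kcal/mol: at least twice as much; whether either level is right in itself, these counts do not say. For this pair the rule is off by 1.6 kcal/mol, a miss outside the 1.2 kcal/mol that covers eight pairs in ten; the ranking is the same both times: the methyl member lies lower at B3LYP-D3(BJ)/def2-SVP and at ωB97M-V/def2-TZVP.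

How often such an estimate holds was counted on some computed cases of the class; for further cases it may hold less often.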